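A: The forecaster had the structures, the bonds that change, the level, the medium and the question, and it had no number from the calculation. The drawn step is `C[Si:8](C)(C)[N:9]1CC[C@@H](C(F)F)[C:4]1=[O:1]>>C[Si:8](C)(C)[O:1][C:4]1=[N:9]CC[C@H]1C(F)F`.

B: What stands on each side?

A: On the left, Si8 carries three methyl groups and is bonded to N9 of a five-membered ring, and C4, joined to N9 in that ring, holds O1 as a carbonyl oxygen. The other ring carbon joined to C4 bears the difluoromethyl group. On the right, Si8 sits on O1 and the ring stays closed.

B: Which bonds change in the drawing?

A: Si8-O1 forms and Si8-N9 breaks. C4-O1 drops to a single bond, and N9-C4 rises to a double bond. The step drawn here, read from left to right, is a 1,3-shift of a silyl group from nitrogen to oxygen.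

B: How did the forecaster picture the passage of silicon?

A: The forecaster pictured Si8 bound to N9 and O1 at one moment. It reasoned that silicon would tolerate that arrangement, but that bending the silicon-nitrogen bond toward the oxygen should still cost energy.

B: And the difluoromethyl group?

A: It was thought to weaken O1 as a nucleophile toward silicon and to add a little to the barrier.

B: Where would the transition state stand?

A: The forecaster judged nitrogen and oxygen to be comparable partners for silicon. It thought the step should lie near thermoneutral or lean slightly toward the product, so nothing should pull the saddle toward either end. It expected a central transition state, with one common distance guessed for Si8-O1 and Si8-N9.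

B: Start with the geometry, then. What happens to the bond from silicon to nitrogen?

A: The calculation opens with Si8-N9 at 1.80 Å at the reactant end of the path, and next comes Si8-N9 at 2.11 Å at the transition state. The forecast of 2.05 Å for Si8-N9 was 0.06 Å too short, which counts as a hit.

B: And the bond to oxygen?

A: The optimised structure has Si8-O1 at 2.04 Å. The forecast of 2.05 Å for Si8-O1 was 0.01 Å too long, which counts as a hit. The path ends with Si8-O1 at 1.73 Å at the product end of the path. For the next question, by bond order is meant the Wiberg bond order in the IAO basis, by charge the IAO charge, at B3LYP-D3(BJ)/def2-SVP.

B: What do the bonds look like at the saddle point?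

A: In the calculation we find Si8-O1 with a bond order of 0.38 at the transition state beside Si8-N9 with a bond order of 0.42. Around the ring carbon stand N9-C4 with a bond order of 1.53 and C4-O1 with a bond order of 1.34.

B: And the charges on the atoms silicon leaves and keeps?

A: On silicon the path starts with Si8 with a charge of 1.20 e at the reactant end of the path, set beside Si8 with a charge of 1.21 e at the transition state. On nitrogen the same pair is N9 with a charge of -0.44 e at the reactant end of the path and N9 with a charge of -0.37 e at the transition state.

B: Now the share of the change in each bond.

A: Si8-O1 has made 55% of its change in bond order, and Si8-N9 has made 46% of its change in bond order. On average the two forming and breaking bonds stand at 50% of their change in bond order, with a synchronicity of 0.91 at the transition state. Along the path the bonds change in one stage. The blind forecast that the transition state would be central holds: the saddle point is central.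

B: How high is the climb, and what does a continuum medium do to it?

A: Unless something else is named, an energy here is an enthalpy at PBE0-D3(BJ)/def2-TZVP on geometries from B3LYP-D3(BJ)/def2-SVP in the gas phase, and a barrier is counted from the minimum at the reactant end of the path. The continuum media come next. Going from the gas phase to a conductor-like polarizable continuum model of acetonitrile at B3LYP-D3(BJ)/def2-SVP, in electronic energy, raises the barrier, counted from the reactant at its lowest located minimum, by 1.5 kcal/mol. Going from the gas phase to the SMD (solvation model based on density) continuum model of toluene at B3LYP-D3(BJ)/def2-SVP, in electronic energy, moves the barrier, counted from the reactant at its lowest located minimum, by 0.4 kcal/mol, which counts as about the same.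

B: And across the functionals?

A: The barrier in enthalpy above the minimum at the reactant end of the path in the gas phase, always with the saddle point and the minima on both sides as optimised at B3LYP-D3(BJ)/def2-SVP, comes to 28.0 kcal/mol at B3LYP-D3(BJ)/def2-SVP, 25.3 kcal/mol at B3LYP/6-31G(d), 28.5 kcal/mol at M06-2X/6-311+G(d,p), 28.2 kcal/mol at ωB97X-D/def2-SVP and 25.5 kcal/mol at PBE0-D3(BJ)/def2-TZVP. The blind forecast of 23.0 kcal/mol for the barrier in enthalpy above the minimum at the reactant end of the path at PBE0-D3(BJ)/def2-TZVP//B3LYP-D3(BJ)/def2-SVP in the gas phase was 2.5 kcal/mol too low.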